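Let us put the step on the board: `c1(OC)cc(ccc1OC)C(N(c1n(c(SCc2c(cccc2F)F)n[c:1]1)-c1ccc(cc1)F)C[CH:2]=[CH2:5])=O>>c1cc(ccc1-n1c2N(C[C@@H:2]([CH2:5])[c:1]2nc1SCc1c(F)cccc1F)C(=O)c1cc(OC)c(OC)cc1)F`. C1 is the radical carbon of the imidazole ring, and it bears no hydrogen. One of its neighbours is a ring nitrogen, the other a ring carbon that carries the amide nitrogen. That amide nitrogen bears the dimethoxybenzoyl group and the allyl group. Within the allyl group, a methylene links the nitrogen to C2, and C2 is double-bonded to the terminal carbon C5. The difluorobenzylthio group and the fluorophenyl group stand on ring atoms that are not bonded to C1.

As drawn, the step is an attack of an aryl radical on an allyl group that makes a five-membered ring. One bond forms, C2-C1, and C5-C2 turns into a single bond. In the product, C5 is a methylene carbon bearing the radical, bonded to C2 and outside the new ring.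

How far apart are C2 and C1 in the transition state, and how long is C5-C2 there? We read C2-C1 at 2.21 Å in the transition structure, next to C5-C2 at 1.35 Å at the transition state. For comparison, the optimised reactant gives C5-C2 measuring 1.32 Å in the path's first minimum. Then comes C5-C2 at 1.48 Å at the end of the path, with C2-C1 at 1.50 Å at the product end of the path.

Now for the energies: the measure is gas-phase electronic energy, from the minimum on the reactant side. Both geometries and energies are those of the neural network potential OrbMol v2. What is the barrier? The climb comes out as an 8.3 kcal/mol barrier. And where does the step finish? The calculation finds a reaction energy of -27.0 kcal/mol, between the path's two minima. The barrier rests on one starting conformer. The potential aims to copy ωB97M-V with def2-TZVPD.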